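`Fc1ccc([C:6]#[N+:5][O-:9])cc1.C[C:4]#[C:2]Br`

Which bonds have to be made between C6, C4, O9 and C2, and which have to break? Here is the reaction with its labels, and you can read the answer from it: `Fc1ccc([C:6]#[N+:5][O-:9])cc1.C[C:4]#[C:2]Br>>C[c:4]1[c:6](-c2ccc(F)cc2)[n:5][o:9][c:2]1Br`. The step drawn here, read from left to right, is a 1,3-dipolar cycloaddition of a nitrile oxide to an alkyne.

Start with the left-hand molecule. What do you see at its reacting end? You see a chain of three atoms: C6, N5 and O9. C6 is drawn with a triple bond to N5, and N5 is drawn with a single bond to O9. N5 carries a formal plus charge and O9 a formal minus charge. C6 has one further substituent, a phenyl ring, and that ring carries a fluorine atom para to C6. N5 and O9 carry no substituent at all.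

Now look at the right-hand molecule, the alkyne. C4 and C2 are joined by a triple bond. C4 carries a methyl group, and C2 carries a bromine atom. Those are the only two groups on this molecule.

Which end meets which? Follow the labels into the product. C6 is bonded to C4 there, and O9 is bonded to C2. So two bonds form in this step: C6-C4 forms and O9-C2 forms. And what breaks? Between the two sides of the drawing, no bond is lost outright, and every atom of both molecules stays in the product. C6-N5 and C4-C2, each drawn as a triple bond on the left, are ring bonds on the right.

What does the product look like? Walk round its five-membered ring and you pass C4, C6, N5, O9 and C2, then return to C4. The formal charges of the left-hand molecule are gone from the drawing. Each group has stayed on its own atom. The methyl group is on C4, between C6 and C2. The fluorinated phenyl ring is on C6, next to N5. The bromine atom is on C2, next to O9. What about the saddle point between these two ends? There the reacting atoms form a ring of five atoms.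

Counted from the complex of the two partners, the energies are electronic, at B3LYP-D3(BJ)/def2-SVP in the gas phase; how far a bond has come is measured by the share made of its change in Wiberg bond order from end to end of the path. 20.0 kcal/mol up to the saddle point, -74.5 kcal/mol from end to end of the path. At the saddle point C6-C4 measures 2.27 Å (bond order 0.24) and O9-C2 measures 2.29 Å (bond order 0.20). 19%: so far, on the mean, the two forming bonds have come at the saddle point; over 118 steps of the class, computed alike, the median is 18%, and the middle eight tenths run from 16% to 20%: this step lies at the upper edge of that span, within a point of its end. Of these steps the half with a reaction energy of -76.2 kcal/mol or under has its saddle points at a median of 17%, the other half at 19%: in this class the bonds have come less far at the saddle points of the more downhill steps; this step is of the less downhill half. Beside two other classes computed alike, from the most downhill on, each with its median reaction energy and the median of how far the bonds have come at its saddle points: this step's class, 118 steps: -76.2 kcal/mol, 18%; a 4 pi electrocyclic ring closure of a pentadienyl cation, 43 steps: -19.5 kcal/mol, 29%; a loss of carbon monoxide from a pyrrole-2,3-dione to an imidoylketene, 49 steps: +39.7 kcal/mol, 75%. On a next step of this step's class allow for 2 points to either side of the class's median: eight of ten or more of its steps lie within that; less far the more downhill that next step is. At the more reliable ωB97M-V/def2-TZVP the median reaction energy for the loss of carbon monoxide from a pyrrole-2,3-dione to an imidoylketene would be about +31 kcal/mol in place of +39.7 kcal/mol.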